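`C[N+:5](C)([O-:3])[CH2:8][C:4]#[C:2]c1ccc(C#N)cc1>>C[N:5](C)[O:3][C:2](c1ccc(C#N)cc1)=[C:4]=[CH2:8]`

`C[N+:5](C)([O-:3])[CH2:8][C:4]#[C:2]c1ccccc1>>C[N:5](C)[O:3][C:2](c1ccccc1)=[C:4]=[CH2:8]`

The two reactions drawn here belong to one class: read from left to right, each is a [2,3] shift of propargylamine N-oxides to O-allenyl hydroxylamines.

In both reactions the reacting skeleton is the same. N5 is a nitrogen with a positive formal charge, bonded to two methyl groups, to O3, which has a negative formal charge, and to the methylene carbon C8; C8 is bonded to C4, and C4 is joined to C2 by a triple bond. Each reactant is thus an amine oxide with an alkyne in its side chain. In the one step drawn for both members, the new bond C2-O3 forms and C8-N5 breaks. C4-C8, a single bond in the reactant, rises to a double bond. C2-C4, a triple bond in the reactant, stands as a double bond in the product. O3 stays bonded to N5, and neither atom has a formal charge in the product. The one group that differs is the aryl group on C2. The 4-cyanophenyl member has a benzene ring with a cyano group on the ring carbon opposite the one attached to C2; the phenyl member has the same ring with hydrogen in that place. The ring is attached directly to C2, an atom that gains a bond, and the cyano group stands further off, outside the reacting atoms. Each product carries an allene: C2, C4 and C8 form a chain of two adjacent double bonds, with C8 as a methylene end, and C2 bears the aryl group and O3, which is bonded to the dimethylamino nitrogen N5.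

The geometries come from the gas phase for both media; the kind of energy and the level stay the same throughout: electronic energy, at B3LYP-D3(BJ)/def2-SVP; a barrier means, for both members, the height above the reactant at its lowest located minimum; gaps of 1.0 kcal/mol or less are left uncalled. In the gas phase one finds a barrier of 11.2 kcal/mol for the 4-cyanophenyl member and of 13.2 kcal/mol for the phenyl member, a gap of 2.0 kcal/mol with the 4-cyanophenyl member as the lower. For the 4-cyanophenyl member the barrier in a conductor-like polarizable continuum model of acetonitrile is 15.6 kcal/mol, for the phenyl member it is 17.3 kcal/mol: the 4-cyanophenyl member has the lower barrier, by 1.7 kcal/mol. The change from the gas phase to the conductor-like model of acetonitrile moves the 4-cyanophenyl member's barrier by +4.4 kcal/mol and the phenyl member's by +4.1 kcal/mol; the gap, the phenyl member's barrier less the 4-cyanophenyl member's, goes from +2.0 kcal/mol to +1.7 kcal/mol: a move of 0.3 kcal/mol. For the 46 pairs counted in this class, which 36 reactions make up, by size, the median move is 2.7 kcal/mol for a barrier and 0.4 kcal/mol for a gap, and eight gaps of ten move by 0.7 kcal/mol or less; where the gap is called in the gas phase, in 18 pairs, the order holds in the conductor-like model of acetonitrile in 14, turns in none and is too close to call in 4; the class's count takes in this pair too. Turning to a further pair of the class, carry the gap over from the gas phase to the conductor-like model of acetonitrile unchanged and allow 0.7 kcal/mol, which covers eight cases of ten; the barriers themselves move at least twice as far: 2.7 kcal/mol in the median against 0.4 kcal/mol; the 0.7 kcal/mol comes from the spread of the gaps' moves and says nothing of the error of the continuum model. This pair's own move of the gap, 0.3 kcal/mol, lies within the 0.7 kcal/mol that covers eight cases of ten; the 4-cyanophenyl member has the lower barrier in the gas phase and in the conductor-like model of acetonitrile alike: the order holds.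

How often such an estimate holds was counted on some computed cases of the class; for further cases it may hold less often.

Outside that comparison, on the same geometries, the more reliable ωB97M-V/def2-TZVP gives gas-phase barriers of 20.0 kcal/mol for the 4-cyanophenyl member and 23.1 kcal/mol for the phenyl member.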